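Start with what you can read off the drawing, `C[Se@@:3]([CH2:8][C:9]([N+](=O)[O-])=[CH2:6])=[O:4]>>C[Se:3][O:4][CH2:6][C:9]([N+](=O)[O-])=[CH2:8]`: which groups sit on or next to the reacting atoms? Take Se3. It carries a methyl group, a doubly bonded oxygen, O4, and a methylene carbon, C8, and the drawing of the reactant gives it a stereo mark. And what stands next to C8? That is C9, which bears a nitro group, drawn with a positive nitrogen and a negative oxygen. C9 is also doubly bonded to C6, a methylene end. Both drawn molecules are open chains.

The step drawn here, read from left to right, is a [2,3]-sigmatropic rearrangement of an allylic sulfoxide or selenoxide (the Mislow-Evans type).

Now lay the two sides next to each other and ask what changes. Which bond forms? C6-O4 forms, joining the methylene end to the oxygen on selenium. Which bond breaks? C8-Se3 breaks, and that is the link between the carbon chain and selenium. Three more bonds change their order as drawn: C9-C8 rises to a double bond, C6-C9 drops to a single bond, and Se3-O4 drops to a single bond. What about the two groups on the reacting atoms? The methyl group stays on Se3 and the nitro group stays on C9, and neither has a bond among those that change. At the saddle point, the reacting atoms form a ring of five atoms: Se3, O4, C6, C9 and C8. What is new in the product? The carbon chain is now joined to selenium through oxygen, with O4 bonded to Se3 and C6, the methylene end on C9 is C8, and the stereo mark on selenium is gone.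

In this class one molecule passes through the saddle point; level, geometries and harmonic frequencies: B3LYP-D3(BJ)/def2-SVP, gas phase; both barriers count from the reactant at its lowest located minimum. Vibrations keep half a quantum each even at absolute zero: the zero-point energy; its change on the way to the saddle point goes into the barrier. The barrier goes from 6.0 kcal/mol in electronic energy to 5.8 kcal/mol with zero-point energy: by -0.2 kcal/mol. Over 114 counted reactions of the class: a median of -0.7 kcal/mol, -1.0 kcal/mol to -0.5 kcal/mol for four in five. A margin of 0.3 kcal/mol around the electronic barrier less 0.7 kcal/mol took in at least four in five of these reactions: keep it for a further reaction. For this reaction the median correction gives 5.3 kcal/mol, the computed barrier 5.8 kcal/mol: a gap of 0.5 kcal/mol, outside the margin.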